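On seeing `c12nc([nH]c(=O)c2ncc(C(N[C@H](C(C)C)[C:7]([O-:1])=O)=O)n1)N.[CH3:2][Br:3]>>O=c1[nH]c(N)nc2c1ncc(n2)C(=O)N[C@@H]([C:7]([O:1][CH3:2])=O)C(C)C.[Br-:3]`, the forecaster thought of bromide leaving C2 from the side opposite O1. What happens here is a displacement of halide from an alkyl halide by a carboxylate.

Reading the drawing as a synthetic chemist would, the substrate carries its carboxylate on the carbon that also bears the isopropyl group and the amide nitrogen, and the amide links to a heterocycle of two fused rings. C7 is the carboxylate carbon and O1 is one of its oxygens. Two bonds change as drawn: O1-C2 forms and C2-Br3 breaks. In the product, O1 joins C7 to the methyl carbon C2, so the carboxylate has become a methyl ester, and bromide stands alone.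

The forecaster reasoned that a bare anion nearing a polar molecule would gain attraction. For a simple carboxylate, it expected the saddle point to lie close to the separated reactants. The forecaster argued that the neighbouring amide hydrogen and the heterocycle would both tame this carboxylate in the separated state. It reasoned that part of this calming effect would be lost as charge moved toward bromide. The saddle point should therefore lie above the separated species. Joining two molecules into one should add a further cost in free energy. For the bonds, the forecaster pictured a fairly symmetrical saddle point. It expected C2-Br3 to be stretched past its normal length and O1-C2 to remain long.

The origin of structures and energies is OrbMol v2, a neural network potential. Barriers count from the separated molecules, in gas-phase free energy (Grimme's treatment of low modes, 1 atm and 298 K), unless noted.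

How high is the climb? The step carries a barrier that comes to 14.4 kcal/mol. The blind guess of 12.0 kcal/mol for the barrier lay 2.4 kcal/mol too low. The step also comes with a reaction energy that comes to -1.6 kcal/mol between the isolated, relaxed molecules of both sides. The path began from one initial conformer.

Now the bonds themselves. Wiberg bond orders and charges were taken from GFN2-xTB. How far have the bonds changed at the saddle point? The structure there has a bond order of 0.33 for O1-C2 at the saddle point, a bond order of 0.56 for C2-Br3 and a bond order of 1.41 for C7-O1.

Distances come next, beginning with the bond to bromine. Bromomethane itself shows C2-Br3 of length 1.97 Å at the reactant end of the path. The saddle point shows C2-Br3 at 2.39 Å at the saddle point. On the bromine side, the guess of 2.31 Å for C2-Br3 was 0.08 Å too short.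

The oxygen side remains. For O1-C2, the ester product shows O1-C2 measuring 1.46 Å at the product end. The saddle point shows O1-C2 measuring 2.02 Å in the transition structure. The guess of 2.03 Å for O1-C2 lay 0.01 Å too long. The potential was trained to match ωB97M-V in def2-TZVPD.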